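How high is the barrier when a ring carbon held on cationic palladium meets the alkene of an acrylate on the same metal? The step is this: `[Pd+:2]<-1(<-[P:6](C)(C)C)(<-[CH2:3]=[CH:5]1C(=O)OC)([c:1]1c(n(c(=O)n(c1C)CCCCC)CC(NC(C)(C)C)=O)=O)<-[P:4](C)(C)C>>[Pd+:2]<-1([C@@H:5]([CH2:3][c:1]21c(C)n(c(=O)n(CC(NC(C)(C)C)=O)c2=O)CCCCC)C(=O)OC)(<-[P:6](C)(C)C)<-[P:4](C)(C)C`.

The six-membered ring is attached to Pd2 through C1, which stands between a ring carbonyl carbon and a ring carbon bearing a methyl group. The nitrogen next to that methyl-bearing carbon carries a pentyl chain. The other ring nitrogen lies between the ring carbonyls and carries a methylene group joined to the carbonyl of a tert-butyl amide. The alkene is methyl acrylate, with C3 as its terminal methylene and C5 bearing the ester, both attached to Pd2. The end drawing puts C3 as a methylene between the ring and C5, with Pd2 on C5, which keeps the ester.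

The drawing shows an insertion of an alkene into a bond between cationic palladium and an aryl carbon. As drawn, C1-C3 forms, Pd2-C3 breaks and Pd2-C1 loosens. The structures and energies are those of OrbMol v2, which is a neural network potential. The ligands of Pd2 at the start include two trimethylphosphine ligands. On Pd2, C1 lies opposite P6 at the start and C5 opposite P4 at the end, and no rearranged form was computed. This is a single step of the cycle, from a complex taken as formed. The alkene starts in the plane of the other ligands, so no turn from an upright form is in the barrier. At the end C1 still fills a site on Pd2, and the drawing gives this looser hold as an arrow. The system carries one positive charge in all, with no counterion.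

The forecaster saw the structures, the type of step, the method and a remark on the start, and no number. The forecaster reasoned that the heterocycle, flanked at C1 by a ring carbonyl and a ring methyl, would stand roughly perpendicular to the coordination plane, the right orientation for migration onto C3. The strongly donating phosphine opposite C1 was taken to weaken the metal-aryl bond and help the migration, while the small phosphines added little crowding and the flanking ring groups cost some energy as the ring swung toward C3. The electron-poor acrylate seemed only moderately held by the cationic metal, which left the start without deep stabilisation. The forecaster judged the polarised terminal carbon of the acrylate a good acceptor for the migrating aryl group and expected the metal to end on the ester-bearing carbon, a favourable regiochemistry that pointed to a moderate barrier. The saddle point was pictured as a tight arrangement of Pd2, C1, C3 and C5, with the aryl orbital forming the new bond early and the metal keeping contact with the ipso carbon. Exchanging a π bond and a metal-aryl bond for a carbon-carbon σ bond and a metal-alkyl bond was judged exothermic. The forecaster expected the open site on the product to temper that gain, with partial recovery from the ester oxygen, the ring π bond or an agostic hydrogen.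

OrbMol v2 aims to copy ωB97M-V/def2-TZVPD; a small network taught at that level on like steps corrected the electronic energies. In the starting form C5-C3 is 1.35 Å, at the top of the barrier 1.40 Å, in the final form 1.52 Å. Barriers count from the first minimum, as gas-phase electronic energy. The computation finds a saddle point 3.0 kcal/mol above the start. One starting conformer underlies the barrier. On the barrier the forecaster gave 14.0 kcal/mol, which is 11.0 kcal/mol too high. Counted from the start, the final form is 25.0 kcal/mol lower. The guess for the end minus the start, -13.0 kcal/mol, proved 12.0 kcal/mol too high.

C1-C3 passes from 2.66 Å in the starting form to 2.13 Å at the top of the barrier and to 1.52 Å in the final form. On C1-C3 in the transition structure the forecaster said 2.04 Å, which is 0.09 Å too short. Pd2-C5 is 2.18 Å at the top of the barrier and 2.07 Å in the final form. At the top of the barrier Pd2-C3 measures 2.41 Å; it is 2.39 Å in the starting form and 2.71 Å in the final form. Pd2-P6 passes from 2.39 Å in the starting form to 2.32 Å at the top of the barrier and to 2.25 Å in the final form. At the top of the barrier Pd2-P4 comes to 2.31 Å; it is 2.29 Å in the starting form and 2.39 Å in the final form. Pd2-C1 passes from 2.05 Å in the starting form to 2.10 Å at the top of the barrier. The guess of 2.12 Å for Pd2-C1 in the transition state proved 0.02 Å too long.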